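What is the barrier of the step `C[C:9]#[N+][CH-:5]/[CH:6]=[C:4](/c1ccc([N+](=O)[O-])cc1)[CH3:1]>>C/[CH:9]=N/[CH:5]=[CH:6]\[C:4](c1ccc([N+](=O)[O-])cc1)=[CH2:1]`, and how does its number depend on the kind of energy and on the level of theory?

The bond H1-C9 has to form and the bond H1-C1 has to break. H1 leaves the methyl carbon C1 and arrives on the nitrile carbon C9. Along the chain, C1-C4 rises to a double bond, C4-C6 drops to a single bond, C6-C5 rises to a double bond and the triple bond between C9 and nitrogen drops to a double bond. The nitrogen between C9 and C5, and C5 itself, carry formal charges in the reactant and none in the product. As drawn, from left to right, this step is a [1,6] shift of hydrogen from a methyl group, cis to the dipole on the far carbon of the vinyl group, to the nitrile carbon of a C-vinyl nitrile ylide, giving a 2-azatriene.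

How high does the saddle point stand above the reactant? What becomes of that height when the kind of energy changes, and what becomes of it when the level changes on the same geometries?

The setting, unless another is named: electronic energy, ωB97M-V/def2-TZVP//B3LYP-D3(BJ)/def2-SVP, the gas phase, with a barrier measured from the minimum at the reactant end of the path. In this setting the step carries an 11.8 kcal/mol barrier at ωB97M-V/def2-TZVP//B3LYP-D3(BJ)/def2-SVP in the gas phase, in electronic energy, above the minimum at the reactant end of the path.

Now the kinds of energy, one after the other. Zero-point energy gives a 9.6 kcal/mol barrier at ωB97M-V/def2-TZVP//B3LYP-D3(BJ)/def2-SVP in the gas phase, in electronic energy with zero-point energy, above the minimum at the reactant end of the path. Enthalpy brings an 8.7 kcal/mol barrier at ωB97M-V/def2-TZVP//B3LYP-D3(BJ)/def2-SVP in the gas phase, in enthalpy, above the minimum at the reactant end of the path.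

The free energy of activation is the difference in free energy between the saddle point and the reactant minimum, the quantity that enters a rate constant. With harmonic vibrations the step has an 11.3 kcal/mol barrier at ωB97M-V/def2-TZVP//B3LYP-D3(BJ)/def2-SVP in the gas phase, in free energy (harmonic, 1 atm), above the minimum at the reactant end of the path. The other standard state gives an 11.3 kcal/mol barrier at ωB97M-V/def2-TZVP//B3LYP-D3(BJ)/def2-SVP in the gas phase, in free energy (harmonic, 1 M), above the minimum at the reactant end of the path. The treatment of low modes brings a 10.7 kcal/mol barrier at ωB97M-V/def2-TZVP//B3LYP-D3(BJ)/def2-SVP in the gas phase, in free energy (low modes after Grimme, 1 atm), above the minimum at the reactant end of the path. Its counterpart at the other standard state is a 10.7 kcal/mol barrier at ωB97M-V/def2-TZVP//B3LYP-D3(BJ)/def2-SVP in the gas phase, in free energy (low modes after Grimme, 1 M), above the minimum at the reactant end of the path.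

The same comparison also exists at the level of the geometries. At B3LYP-D3(BJ)/def2-SVP in the gas phase, electronic energy with zero-point energy in place of electronic energy lowers the barrier, counted from the minimum at the reactant end of the path, by 2.2 kcal/mol. At B3LYP-D3(BJ)/def2-SVP in the gas phase, enthalpy in place of electronic energy lowers the barrier, counted from the minimum at the reactant end of the path, by 3.1 kcal/mol. At B3LYP-D3(BJ)/def2-SVP in the gas phase, free energy (low modes after Grimme, 1 atm) in place of electronic energy lowers the barrier, counted from the minimum at the reactant end of the path, by 1.1 kcal/mol.

Next the geometries stay as they are and the level of the energy calculation varies. Set side by side, the barrier in electronic energy above the minimum at the reactant end of the path in the gas phase, always with the saddle point and the minima on both sides as optimised at B3LYP-D3(BJ)/def2-SVP, comes to 10.9 kcal/mol at B3LYP-D3(BJ)/def2-SVP, 10.7 kcal/mol at B3LYP-D3(BJ)/6-31G(d), 13.3 kcal/mol at M06-2X/def2-TZVP, 11.2 kcal/mol at ωB97X-D/6-311+G(d,p) and 11.8 kcal/mol at ωB97M-V/def2-TZVP. Three comparisons with the level of the geometries remain. In the first, from B3LYP-D3(BJ)/def2-SVP to B3LYP-D3(BJ)/6-31G(d)//B3LYP-D3(BJ)/def2-SVP the barrier, counted from the minimum at the reactant end of the path, moves by 0.2 kcal/mol: the two values count as about the same; both barriers are in electronic energy in the gas phase. In the second, from B3LYP-D3(BJ)/def2-SVP to M06-2X/def2-TZVP//B3LYP-D3(BJ)/def2-SVP the barrier, counted from the minimum at the reactant end of the path, rises by 2.4 kcal/mol; both barriers are in electronic energy in the gas phase. In the third, from B3LYP-D3(BJ)/def2-SVP to ωB97X-D/6-311+G(d,p)//B3LYP-D3(BJ)/def2-SVP the barrier, counted from the minimum at the reactant end of the path, moves by 0.3 kcal/mol: the two values count as about the same; both barriers are in electronic energy in the gas phase.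

Where does the step lead, once the former H1 sits on C9? The step has a reaction energy of -24.5 kcal/mol at ωB97M-V/def2-TZVP//B3LYP-D3(BJ)/def2-SVP in the gas phase, in electronic energy, between the minima at the two ends of the path. The path also shows a reaction energy of -15.8 kcal/mol at B3LYP-D3(BJ)/def2-SVP in the gas phase, in electronic energy, between the minima at the two ends of the path.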